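Which bonds have to be made and broken in `COC(=O)Oc1cccc[c:1]1[O:2]/[C:3](C)=[N:7]/C>>COC(=O)Oc1cccc[c:1]1[N:7](C)[C:3](C)=[O:2]`? Read the two sides and you find that C1-N7 forms and C1-O2 breaks. Is that all? No: look at the atoms between them. O2-C3 rises to a double bond and C3-N7 drops to a single bond.

What do you start from? On the left, C1 is a ring carbon bearing O2, and O2 is joined to C3. C3 carries a methyl group and stands double-bonded to N7, which carries a methyl group of its own. On the right, C1 bears N7, N7 bears its methyl group and C3, and C3 is the carbonyl carbon of an acetyl group with O2 as its oxygen. The left side is an imidate, the right side an amide.

How far apart are the two ends of the change? Count along the chain from C1: O2, then C3, then N7. In the reactant, N7 stands three bonds away from C1.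

Now count neighbours. On the left N7 has two, C3 and its methyl carbon; on the right it has three, C1, C3 and that methyl carbon. O2 goes the other way: two neighbours on the left, C1 and C3, and one on the right, C3. C1 keeps its two ring neighbours and trades O2 for N7. So the aryl ring shifts from oxygen to nitrogen, and reactant and product are isomers. The ring carbon next to C1 carries a methyl carbonate group through its own oxygen, and that group is drawn unchanged on both sides.

What stands between the two structures? A saddle point, and you want to know how high it lies.

Energies are electronic, at B3LYP-D3(BJ)/def2-SVP; the barrier is counted from the minimum at the reactant end of the path; each number in a solvent rests on single points at the gas-phase geometries and is set against the gas phase; 0.5 kcal/mol or less counts as about the same. The calculation gives this rearrangement a barrier of 39.7 kcal/mol in the gas phase. With the conductor-like model, acetonitrile lowers the barrier by 2.1 kcal/mol; toluene lowers it by 1.1 kcal/mol. With SMD, acetonitrile lowers the barrier by 2.3 kcal/mol; toluene lowers it by 1.3 kcal/mol. The conductor-like model and SMD lie within 0.5 kcal/mol of each other in the barrier, for each solvent. The charges are IAO charges. The labelled atoms are C1, the ring carbon; O2, the oxygen on it in the reactant; C3, the carbon bearing the methyl group between O2 and N7; and N7, the nitrogen, and at them C1-N7 forms, C1-O2 breaks, O2-C3 rises to a double bond and C3-N7 drops to a single bond. Signs aside, the labelled atoms bear about as much charge at the transition state as at the reactant end of the path. In every 100 steps computed alike whose labelled atoms bear about as much charge, signs aside, at the transition state, acetonitrile in the conductor-like model lowers the barrier in 46, raises it in 18 and leaves it about the same in 36: this step belongs to the 46 with the lower barrier; in SMD acetonitrile lowers this step's barrier.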